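Of the bonds at boron that change in this step, which one moves ahead along the path?

The step as drawn: `C1CO[B:8]([CH2:7][C:4]#[CH:3])O1.CCC[CH:2]=[O:5]>>CCC[C@H:2]([CH:3]=[C:4]=[CH2:7])[O:5][B:8]1OCCO1`. As drawn, from left to right, this step is a propargylboration of an aldehyde, in which the far end of the triple bond takes the carbonyl carbon over a ring of six. Partner A is `[CH:3]#[C:4][CH2:7][B:8]1OCCO1`, which bears C3, C4, C7 and B8, and partner B is `CCC[CH:2]=[O:5]`, which bears C2 and O5.

Reading the structures: in partner A, B8 sits in a five-membered ring with two oxygens and carries C7, a methylene carbon. C7 is joined to C4, and C4 is triple-bonded to the terminal carbon C3. In partner B, C2 carries a propyl chain and a hydrogen and is double-bonded to O5. Across the arrow, C3-C2 forms, B8-O5 forms, and C7-B8 breaks. The rest shifts with them: O5-C2 drops to a single bond, C4-C7 rises to a double bond, and C3-C4 goes from triple to double, which leaves C3, C4 and C7 as an allene on C2. B8 keeps its two ring oxygens and takes O5 as a third.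

Still open: how far has each of the three bonds come at the saddle point, which partner gives electrons, what does bending each partner cost, and how high is the barrier?

By bond order is meant the Wiberg bond order in the IAO basis, by charge the IAO charge, at B3LYP-D3(BJ)/def2-SVP.

At the transition state C3, C2, O5, B8, C7 and C4 make up a ring of six. The optimised structure has 2.18 Å for C3-C2 and 1.52 Å for B8-O5 and 1.75 Å for C7-B8 at the transition state. For reference, the ends of the path have C7-B8 at 1.58 Å at the reactant end of the path, C3-C2 at 1.52 Å at the product end of the path and B8-O5 at 1.35 Å. The saddle point carries a single imaginary frequency of 318i cm-1, and C3-C2 makes up 82% of the stretching of the three forming and breaking bonds in the imaginary mode.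

How far has each bond come? The bond order of B8-O5 at the transition state, 0.73, is larger than that of C3-C2, 0.31. In terms of progress, B8-O5 has made 63% of its change in bond order at the transition state. On the carbon side, C3-C2 has made 32% of its change in bond order, and C7-B8 has made 31% of its change in bond order. At boron, then, along the path C7-B8 lags behind B8-O5. The three forming and breaking bonds have made 42% of their change in bond order on average at the transition state, and the transition state is central. Computed along the whole path, the path has a single stage.

Which partner gives electrons? Partner B has given up 0.13 e of charge at the transition state, and partner A has taken up 0.13 e of charge at the transition state.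

Now the energies. Unless something else is named, barriers are counted from the complex of the two partners and given in free energy (low modes after Grimme, 1 M), in the gas phase, at ωB97M-V/def2-TZVP//B3LYP-D3(BJ)/def2-SVP.

What does it cost to bend each partner into shape? The electronic distortion energy of partner B at B3LYP-D3(BJ)/def2-SVP in the gas phase, 11.6 kcal/mol, is smaller than that of partner A, 43.4 kcal/mol. Between the two bent partners the calculation finds an electronic interaction energy of -54.8 kcal/mol between the two distorted partners at the transition state at B3LYP-D3(BJ)/def2-SVP in the gas phase.

How high is the climb? The calculation gives a 15.9 kcal/mol barrier at ωB97M-V/def2-TZVP//B3LYP-D3(BJ)/def2-SVP in the gas phase, in free energy (low modes after Grimme, 1 M), above the complex of the two partners.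

And where does the step end? It closes with a reaction energy of -29.8 kcal/mol at ωB97M-V/def2-TZVP//B3LYP-D3(BJ)/def2-SVP in the gas phase, in free energy (low modes after Grimme, 1 M), between the minima at the two ends of the path.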